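Study notes on one step, as drawn: `FC(F)(F)[C@H:4]1[CH2:2][C@H:10]2[CH:8]=[CH:6][C@@H:1]1[CH:7]=[CH:11]2>>FC(F)(F)[CH:4]=[CH2:2].[cH:10]1[cH:8][cH:6][cH:1][cH:7][cH:11]1`.

The forecaster thought of the bicyclic diene as an adduct of benzene and an alkene. As drawn, from left to right, this step is a retro-Diels-Alder loss of an alkene from a bicyclooctadiene to an arene. Reading the drawing: C1 and C10 are the two bridgeheads, C4 carries the trifluoromethyl group, and C2 is a bare methylene. C10-C2 and C1-C4 break, C4-C2 rises to a double bond, and the six carbons C1, C6, C8, C10, C11 and C7 end up as the benzene ring.

The forecaster reasoned that the new benzene ring would be the main push of the step, and that it would keep the barrier below what an ordinary diene loss would cost. Two carbon-carbon single bonds would still have to be largely broken before that payoff could arrive, so the forecaster expected a barrier that carries this cost. The two breaking bonds were expected to differ. The forecaster reasoned that the trifluoromethyl group would stabilize partial radical or anionic character on C4. C1-C4 should then stretch further than C10-C2 at the transition state. Both bonds should be stretched well past a single bond yet remain short of separation. The ring carbons should be only partway to planarity, and the new alkene should be only partly formed. The forecaster concluded that the transition state would be central, with the payoff of the benzene ring coming only beyond the saddle.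

Now the calculation. The level is ωB97M-V/def2-TZVP//B3LYP-D3(BJ)/def2-SVP in the gas phase and the energies are given in electronic energy, unless something else is named; a barrier is counted from the reactant at its lowest located minimum. For this step it gives a 35.1 kcal/mol barrier in electronic energy above the reactant at its lowest located minimum at ωB97M-V/def2-TZVP//B3LYP-D3(BJ)/def2-SVP in the gas phase. The blind forecast of 38.0 kcal/mol for the barrier in electronic energy above the reactant at its lowest located minimum at ωB97M-V/def2-TZVP//B3LYP-D3(BJ)/def2-SVP in the gas phase was 2.9 kcal/mol too high.

Next, the geometry. Take the methylene side: the path starts with C10-C2 at 1.57 Å at the reactant end of the path and reaches C10-C2 at 2.06 Å at the transition state. The forecast of 2.20 Å for C10-C2 was 0.14 Å too long, which counts as a hit. On the trifluoromethyl side, the optimised structures have C1-C4 at 1.58 Å at the reactant end of the path and then C1-C4 at 2.13 Å at the transition state. The forecast of 2.35 Å for C1-C4 was 0.22 Å too long. Side by side, C10-C2 at the transition state, 2.06 Å, is shorter than C1-C4, 2.13 Å. The saddle point has a single imaginary frequency of 543i cm-1, and in that mode C10-C2 makes up 58% of the stretching of the two breaking bonds in the imaginary mode.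

How far has each bond come? By bond order is meant the Wiberg bond order in the IAO basis, by charge the IAO charge, at B3LYP-D3(BJ)/def2-SVP. The two breaking bonds stand at a C10-C2 bond order of 0.51 at the transition state and a C1-C4 bond order of 0.45. Between the old alkene ends, the structure has a C4-C2 bond order of 1.37. Around bridgehead C10 the ring shows a C10-C8 bond order of 1.20 and a C10-C11 bond order of 1.18. Around bridgehead C1 it shows a C6-C1 bond order of 1.21 and a C1-C7 bond order of 1.20. The two drawn ring double bonds carry a C8-C6 bond order of 1.67 and a C7-C11 bond order of 1.69. As for progress, C10-C2 has made 47% of its change in bond order, and C1-C4 has made 52% of its change in bond order. The two breaking bonds have made 50% of their change in bond order on average. C1-C4 and C10-C2 are about equally far along at the transition state. Along the path the bonds change in one stage. The blind forecast that the transition state would be central holds: this is a central transition state.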